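The forecaster reasoned that a flat six-membered ring made to fold into a cage would give up its delocalization. That was its first thought on seeing `N[c:4]1[n:9][n:7][cH:1][n:2][cH:6]1` set beside `N[C@:4]12[N:7]3[N:9]1[C@H:6]2[N:2]=[CH:1]3`. What can be read off the drawings alone? Two bonds are made across the ring: C4-N7 forms, and C6-N9 forms. Each joins atoms that stand in a one-three relation in the reactant, so each closes a three-membered ring. One of these rings holds C4, N7 and N9, the other C4, C6 and N9. The amino group stands on C4.

How high would the climb be? The forecaster argued that the ring atoms would have to pyramidalize and that the small rings would be costly to build. It reasoned that the amino group would lose its conjugation when C4 turns tetrahedral, and it thought that this would add to the cost. It also held that the ring nitrogens should trim the cost somewhat. On balance the forecaster expected a very high barrier.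

Where on the path would the saddle point lie? The forecaster expected a transition state that looks like the cage, since it judged the product to be very costly. Both new contacts should therefore already be partial bonds there. The forecaster thought that the ring containing the nitrogen-nitrogen bond would be the dearer one to close, so it guessed a greater distance for C4-N7 than for C6-N9.

What has to be known to test this? The geometry comes to mind at once, and the calculation gives C4-N7 at 1.96 Å and C6-N9 at 1.72 Å at the transition state. How much bonding do these distances carry? A convention is needed for that: by bond order is meant the Wiberg bond order in the IAO basis, by charge the IAO charge, at B3LYP-D3(BJ)/def2-SVP. On that footing, the bond order of C6-N9 at the transition state, 0.67, is larger than that of C4-N7, 0.37. Counted as progress, C4-N7 stands at 42% of its change in bond order at the transition state, while C6-N9 stands at 73% of its change in bond order. For the pair as a whole, on average the two forming bonds stand at 58% of their change in bond order. The calculation also finds that the path has a single stage.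

Now the energy, and with it a second convention: what follows is electronic energy at ωB97M-V/def2-TZVP on geometries from B3LYP-D3(BJ)/def2-SVP in the gas phase wherever nothing else is named, with each barrier counted from the minimum at the reactant end of the path. The calculation gives a barrier of 74.6 kcal/mol in electronic energy above the minimum at the reactant end of the path at ωB97M-V/def2-TZVP//B3LYP-D3(BJ)/def2-SVP in the gas phase. For the cage itself it gives a reaction energy of 59.2 kcal/mol in electronic energy between the minima at the two ends of the path at ωB97M-V/def2-TZVP//B3LYP-D3(BJ)/def2-SVP in the gas phase.

What became of each guess? On the diaziridine-closing contact, the blind forecast of 2.05 Å for C4-N7 at the transition state came out 0.09 Å too long, which counts as a hit. On the other contact, the forecast of 1.85 Å for C6-N9 came out 0.13 Å too long, which counts as a hit. On the place of the saddle point along the path, the blind forecast that the transition state would be late does not hold: this is a central transition state. On the height of the climb, the blind forecast of 85.0 kcal/mol for the barrier in electronic energy above the minimum at the reactant end of the path at ωB97M-V/def2-TZVP//B3LYP-D3(BJ)/def2-SVP in the gas phase came out 10.4 kcal/mol too high.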